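The diene `C/[CH:3]=[CH:4]/[CH:5]=[CH:9]/Cl` is common to both members and carries a methyl group on C3 and a chlorine on C9. The aldehyde is `O=CCF` in the fluoro member and `O=CCc1ccco1` in the 2-furyl member. The step of the fluoro member, as drawn, is `C/[CH:3]=[CH:4]/[CH:5]=[CH:9]/Cl.FC[CH:6]=[O:1]>>C[C@@H:3]1[CH:4]=[CH:5][C@H:9](Cl)[O:1][C@@H:6]1CF`.

Which bonds have to change? C3-C6 and C9-O1 form, and a ring of six atoms closes. C6-O1 drops to a single bond, C4-C5 rises to a double bond, and C3-C4 and C5-C9 drop to single bonds.

What differs between the two members, and where? The carbonyl carbon C6 bears a methylene group in both. That methylene carbon carries a fluorine in one member and a furan ring in the other. The changed group therefore stands one carbon away from a reacting atom and makes no new bond itself.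

What should that group do to the barrier? From the structures the forecaster reasoned that the barrier would depend mainly on how electrophilic the aldehyde was. Fluorine should pull electrons inductively, lower the empty carbonyl orbital and make the carbonyl carbon more eager to bond. The furylmethyl group was thought to be a weak donor with no comparable inductive pull. The forecaster argued that contact between the furan ring and the diene would give back part of that loss. It expected the effect of fluorine to outweigh this contact. The forecaster concluded that the fluoro member would have the lower barrier, and it judged how wide the gap would be.

The setting, unless another is named: electronic energy, ωB97M-V/def2-TZVP//B3LYP-D3(BJ)/def2-SVP, the gas phase, with a barrier measured from the separated molecules. The blind forecast that the fluoro member would have the lower barrier holds: the barrier in electronic energy above the separated molecules at ωB97M-V/def2-TZVP//B3LYP-D3(BJ)/def2-SVP in the gas phase for the 2-furyl member, 24.6 kcal/mol, is higher than that for the fluoro member, 22.3 kcal/mol. On the width of the gap, the blind forecast of 1.5 kcal/mol for the gap by which the fluoro member would lie below the other, both barriers taken in electronic energy above the separated molecules at ωB97M-V/def2-TZVP//B3LYP-D3(BJ)/def2-SVP in the gas phase, came out 0.8 kcal/mol too small, which counts as a hit.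

Read from one member to the other, the barrier in electronic energy above the separated molecules at ωB97M-V/def2-TZVP//B3LYP-D3(BJ)/def2-SVP in the gas phase of the 2-furyl member lies 2.3 kcal/mol above that of the fluoro member.

What do the two transition states look like? The changed group stands one carbon from C6. The bond to ask about next is C3-C6, then C9-O1. Bond orders are Wiberg bond orders in the IAO basis, at B3LYP-D3(BJ)/def2-SVP. The two members are about the same in the C3-C6 distance, the C9-O1 distance, the share of its change in bond order that C3-C6 has made and the share of its change in bond order that C9-O1 has made, all at the transition state.

How do the two new bonds compare inside each member? At the transition state of the fluoro member, C9-O1 is less advanced than C3-C6, and at the transition state of the 2-furyl member, C3-C6 is further along than C9-O1.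

Where on the path does each saddle point stand? The transition state is central in both members.

Where does the step end? The reaction energy in electronic energy between the separate, relaxed molecules of the two sides at ωB97M-V/def2-TZVP//B3LYP-D3(BJ)/def2-SVP in the gas phase for the 2-furyl member, -28.6 kcal/mol, is higher than that for the fluoro member, -30.1 kcal/mol.

The geometry's own method gives a second pair of barriers: the barrier in electronic energy above the separated molecules at B3LYP-D3(BJ)/def2-SVP in the gas phase for the fluoro member, 16.6 kcal/mol, is lower than that for the 2-furyl member, 20.9 kcal/mol.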